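The forecaster thought of one thing on seeing these structures: dihydrogen adding straight across a carbonyl double bond with no catalyst to help. Partner A is `[H][H]`, which bears Ha and Hb, and partner B is `C[C:8](=[O:1])C(C)(C)NN`, which bears O1 and C8.

Read the drawing with me. You see C8 double-bonded to O1, and C8 also carries a methyl group and a quaternary carbon. That quaternary carbon bears two methyl groups and a hydrazino group. Which bonds must change? C8-Ha forms, O1-Hb forms, Hb-Ha breaks, and C8-O1 drops to a single bond. Where does each hydrogen go? Ha ends up on C8 and Hb ends up on O1, so each end of the carbonyl gains one hydrogen. The reacting atoms C8, O1, Hb and Ha make a ring of four atoms at the transition state.

So how hard should this be? The forecaster reasoned that a nonpolar molecule would add to a polar double bond only with difficulty. It reasoned that the hydrogen-hydrogen bond was strong and had no lone pairs or low-lying empty orbital to engage the carbonyl. The forecaster argued that this bond would have to stretch past its equilibrium length before the new bonds could gain enough strength to compensate. The forecaster expected poor orbital overlap in the ring of four atoms. What about the groups around C8? The forecaster judged that they would change little, and that the hydrazino nitrogen would stay out of the bonds that change. The forecaster expected a barrier close to that of a simple dialkyl ketone.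

And the geometry of the saddle point? The forecaster expected Hb-Ha to be clearly stretched and O1-Hb to be still long. It reasoned that breaking would be far along while both new bonds would stay long, and it concluded that the transition state would stand centrally on the path.

Now the calculation takes over. Energies are given in electronic energy at ωB97M-V/def2-TZVP//B3LYP-D3(BJ)/def2-SVP in the gas phase, unless something else is named, and a barrier is counted from the complex of the two partners. The path has a single stage. How high is the climb? The computed step has a barrier in electronic energy above the complex of the two partners at ωB97M-V/def2-TZVP//B3LYP-D3(BJ)/def2-SVP in the gas phase that comes to 67.2 kcal/mol. The blind forecast of 82.0 kcal/mol for the barrier in electronic energy above the complex of the two partners at ωB97M-V/def2-TZVP//B3LYP-D3(BJ)/def2-SVP in the gas phase came out 14.8 kcal/mol too high. Across the step you get a reaction energy in electronic energy between the minima at the two ends of the path at ωB97M-V/def2-TZVP//B3LYP-D3(BJ)/def2-SVP in the gas phase that comes to -18.5 kcal/mol.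

What does the saddle point look like? The optimised structure has a single imaginary frequency of 2136i cm-1. O1-Hb makes up 44% of the stretching of the three forming and breaking bonds in the imaginary mode, and Hb-Ha makes up 42% of the stretching of the three forming and breaking bonds in the imaginary mode. C8-Ha makes up 14% of the stretching of the three forming and breaking bonds in the imaginary mode.

Take Hb-Ha, the bond that breaks. Dihydrogen starts with Hb-Ha at 0.76 Å at the reactant end of the path, and the saddle point has Hb-Ha at 1.02 Å at the transition state. The forecast of 1.05 Å for Hb-Ha came out 0.03 Å too long, which counts as a hit. Next comes the oxygen side. The path ends with O1-Hb at 0.97 Å at the product end of the path, and the saddle point has O1-Hb at 1.35 Å at the transition state. The forecast of 1.30 Å for O1-Hb came out 0.05 Å too short, which counts as a hit. On the carbon side you find C8-Ha at 1.51 Å, and the path ends with C8-Ha at 1.11 Å at the product end of the path.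

Now look at the electrons. Bond orders are Wiberg bond orders in the IAO basis and charges are IAO charges, at B3LYP-D3(BJ)/def2-SVP. Where does the charge go? Partner A has given up 0.25 e of charge at the transition state, and partner B has taken up 0.25 e of charge at the transition state. Atom by atom, you read a charge of 0.02 e on Hb at the reactant end of the path and a charge of 0.34 e on Hb at the transition state. On the oxygen side you read a charge of -0.40 e on O1 at the reactant end of the path and a charge of -0.65 e on O1 at the transition state.

How far has each bond come? The saddle point carries C8-Ha with a bond order of 0.36, O1-Hb with a bond order of 0.21 and Hb-Ha with a bond order of 0.28. The carbonyl bond shows C8-O1 with a bond order of 1.13. C8-Ha has made 38% of its change in bond order, and O1-Hb has made 23% of its change in bond order. Hb-Ha has made 72% of its change in bond order. On average the three forming and breaking bonds stand at 44% of their change in bond order, with a synchronicity of 0.69 at the transition state. The blind forecast that the transition state would be central holds: this is a central transition state.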